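In `C=[CH:6]/[N:4]=[N:9]\[NH:8]C>>C=[CH:6][NH:8]C.[N:4]#[N:9]` the vinyl group sits on N4 through C6, N4 is doubly bonded to N9, and N9 carries N8, which bears a hydrogen and a methyl group. C6 and N8 are separated in the drawing by the two nitrogens N4 and N9, so the product side asks for a bond between atoms that are not neighbours in the reactant. Read from the two sides of the arrow, N8-C6 forms, C6-N4 breaks and N8-N9 breaks. N4 and N9 leave as `N#N`, and their bond, drawn double in `C=[CH:6]/[N:4]=[N:9]\[NH:8]C`, is drawn triple there. The methyl group stays on N8, the methylene end stays on C6, and what remains is `C=CNC`.

All of these changes lie among C6, N4, N9 and N8. At the saddle point these reacting atoms form a ring of four atoms. The saddle point and the minima on both sides were optimised at B3LYP-D3(BJ)/def2-SVP, and every other level named here is a single point on those geometries. How high does the saddle point stand, and how far does the number differ from level to level? What does the reaction energy come to at each of them?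

Barriers are counted from the minimum at the reactant end of the path; unless something else is named they are given in electronic energy, in the gas phase, at B3LYP-D3(BJ)/def2-SVP. For the step as drawn, the calculation gives a barrier of 59.9 kcal/mol in electronic energy above the minimum at the reactant end of the path at B3LYP-D3(BJ)/def2-SVP in the gas phase. The first single point yields a barrier of 60.6 kcal/mol in electronic energy above the minimum at the reactant end of the path at B3LYP/def2-SVP//B3LYP-D3(BJ)/def2-SVP in the gas phase. The next single point comes out with a barrier of 60.5 kcal/mol in electronic energy above the minimum at the reactant end of the path at M06-2X/def2-TZVP//B3LYP-D3(BJ)/def2-SVP in the gas phase. The last one stands at a barrier of 58.2 kcal/mol in electronic energy above the minimum at the reactant end of the path at ωB97M-V/def2-TZVP//B3LYP-D3(BJ)/def2-SVP in the gas phase.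

Now the other end of the path, where the two products have separated from each other in the drawing. The optimised structures have a reaction energy in electronic energy between the minima at the two ends of the path at B3LYP-D3(BJ)/def2-SVP in the gas phase that comes to -55.3 kcal/mol. The first single point yields a reaction energy in electronic energy between the minima at the two ends of the path at B3LYP/def2-SVP//B3LYP-D3(BJ)/def2-SVP in the gas phase that comes to -55.8 kcal/mol. The next one brings a reaction energy in electronic energy between the minima at the two ends of the path at M06-2X/def2-TZVP//B3LYP-D3(BJ)/def2-SVP in the gas phase that comes to -63.4 kcal/mol. The last one brings a reaction energy in electronic energy between the minima at the two ends of the path at ωB97M-V/def2-TZVP//B3LYP-D3(BJ)/def2-SVP in the gas phase that comes to -63.4 kcal/mol.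

How far does each barrier lie from that of the level where the geometries were found? At B3LYP-D3(BJ)/def2-SVP, in electronic energy, the D3(BJ) dispersion term moves the barrier, counted from the minimum at the reactant end of the path, by 0.7 kcal/mol, which counts as about the same. In the same order, going from B3LYP-D3(BJ)/def2-SVP to M06-2X/def2-TZVP//B3LYP-D3(BJ)/def2-SVP, in electronic energy in the gas phase, moves the barrier, counted from the minimum at the reactant end of the path, by 0.6 kcal/mol, which counts as about the same. For the remaining level, going from B3LYP-D3(BJ)/def2-SVP to ωB97M-V/def2-TZVP//B3LYP-D3(BJ)/def2-SVP, in electronic energy in the gas phase, lowers the barrier, counted from the minimum at the reactant end of the path, by 1.7 kcal/mol.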